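`C=C[C:1]#[N+:2][O-:9].c1coc([C:6]#[N:5])n1`

Both reactions start from the same partner, `c1coc([C:6]#[N:5])n1`, whose cyano group offers C6 and N5 to the reaction, and both bring to it the same three-atom chain of C1, N2 and O9. The ring already present in that partner stands on C6 and gains or loses no bond. The vinyl case is drawn as `C=C[C:1]#[N+:2][O-:9].c1coc([C:6]#[N:5])n1>>C=C[c:1]1[n:2][o:9][c:6](-c2ncco2)[n:5]1`. C1-N5 forms and O9-C6 forms in the same step, and a new ring of five atoms closes through C1, N2, O9, C6 and N5.

The one change lies on C1: the vinyl group of `C=C[C:1]#[N+:2][O-:9]` is exchanged for the chloro group of `[O-:9][N+:2]#[C:1]Cl`. The varied group is attached directly to a reacting atom, with C1 as one end of the new bond C1-N5. O9, one end of the other new bond, is separated from C1 by N2. What does this exchange do to the barrier? How long are the two new bonds at each transition state? How does the step end in each member?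

Barriers are counted from the separated molecules; unless something else is named they are given in electronic energy, in the gas phase, at ωB97M-V/def2-TZVP//B3LYP-D3(BJ)/def2-SVP. Turning to the barrier, going from the vinyl member to the chloro member lowers the barrier in electronic energy above the separated molecules at ωB97M-V/def2-TZVP//B3LYP-D3(BJ)/def2-SVP in the gas phase by 1.6 kcal/mol, from 12.3 kcal/mol to 10.7 kcal/mol.

By bond order is meant the Wiberg bond order in the IAO basis, at B3LYP-D3(BJ)/def2-SVP. The bond to ask about next is C1-N5, on the atom that carries the varied group, and with it the progress of the two new bonds and how evenly they form. The two members are about the same in the C1-N5 distance, the mean share of their change in bond order that the two forming bonds have made and the synchronicity, all at the transition state.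

Then comes O9-C6, the new bond at the oxygen end of the chain. In the optimised structures, O9-C6 at the transition state of the vinyl member, 2.22 Å, is shorter than that bond at the transition state of the chloro member, 2.27 Å. As for the position along the path, the transition state is early in both members.

The step ends in `C=C[c:1]1[n:2][o:9][c:6](-c2ncco2)[n:5]1` and `Cl[c:1]1[n:2][o:9][c:6](-c2ncco2)[n:5]1`, each with the new ring carrying the varied group on C1 and the original ring on C6. Between these two ends of the step, the reaction energy in electronic energy between the separate, relaxed molecules of the two sides at ωB97M-V/def2-TZVP//B3LYP-D3(BJ)/def2-SVP in the gas phase for the chloro member, -70.4 kcal/mol, is lower than that for the vinyl member, -62.5 kcal/mol.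

Beside the comparison of barriers above stands a second one: the barrier in electronic energy above the separated molecules at B3LYP-D3(BJ)/def2-SVP in the gas phase for the vinyl member, 9.1 kcal/mol, is higher than that for the chloro member, 7.5 kcal/mol.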